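Bonds to make in `N#C[C:2]#[N+:5][O-:4].CN(c1ccccc1)[C:1]#[N:3]>>CN(c1ccccc1)[c:1]1[o:4][n:5][c:2](C#N)[n:3]1`: C2-N3 and O4-C1. Notes to self, reading the drawing: C2 and N5 are the triple-bonded pair of `N#C[C:2]#[N+:5][O-:4]`, with the cyano group on C2, a positive charge on N5 and a negative charge on O4. C1 and N3 are the triple-bonded pair of `CN([C:1]#[N:3])c1ccccc1`, and C1 carries the nitrogen with the methyl and phenyl groups. Nothing is drawn as breaking outright: C2-N5 and N3-C1 stay on as ring bonds. Closing the two new bonds gives a five-membered ring running C1, O4, N5, C2, N3, and the formal charges are gone. As drawn, from left to right, this step is a 1,3-dipolar cycloaddition of a nitrile oxide to a cyano group.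

Open questions for later me. One saddle point, so what exactly is "the barrier"? How far does its number move when the geometries stay put and the method changes? How far does it move with a continuum solvent around it?

Ground rules first: energies are given in electronic energy at ωB97M-V/def2-TZVP//B3LYP-D3(BJ)/def2-SVP in the gas phase and a barrier is counted from the separated molecules, unless something else is named. On those terms the calculation gives this step a barrier of 13.8 kcal/mol at ωB97M-V/def2-TZVP//B3LYP-D3(BJ)/def2-SVP in the gas phase, in electronic energy, above the separated molecules.

Now keep the structures and swap the method. Side by side, the barrier in electronic energy above the separated molecules in the gas phase, always with the saddle point and the minima on both sides as optimised at B3LYP-D3(BJ)/def2-SVP, comes to 11.0 kcal/mol at B3LYP-D3(BJ)/def2-SVP, 9.6 kcal/mol at B3LYP-D3(BJ)/6-31G(d), 14.1 kcal/mol at M06-2X/6-31G(d), 17.0 kcal/mol at M06-2X/def2-TZVP and 13.8 kcal/mol at ωB97M-V/def2-TZVP. Next, each one against the level that produced the geometries. Keeping the functional and changing the basis set, going from B3LYP-D3(BJ)/def2-SVP to B3LYP-D3(BJ)/6-31G(d)//B3LYP-D3(BJ)/def2-SVP, in electronic energy in the gas phase, lowers the barrier, counted from the separated molecules, by 1.4 kcal/mol. Changing the functional and the basis set, going from B3LYP-D3(BJ)/def2-SVP to M06-2X/6-31G(d)//B3LYP-D3(BJ)/def2-SVP, in electronic energy in the gas phase, raises the barrier, counted from the separated molecules, by 3.1 kcal/mol. Changing functional and basis set, going from B3LYP-D3(BJ)/def2-SVP to M06-2X/def2-TZVP//B3LYP-D3(BJ)/def2-SVP, in electronic energy in the gas phase, raises the barrier, counted from the separated molecules, by 6.0 kcal/mol.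

The continuum solvents come last, two solvents with two models each. For acetonitrile, going from the gas phase to a conductor-like polarizable continuum model of acetonitrile at B3LYP-D3(BJ)/def2-SVP, in electronic energy, raises the barrier, counted from the separated molecules, by 4.2 kcal/mol. With its second model, going from the gas phase to the SMD (solvation model based on density) continuum model of acetonitrile at B3LYP-D3(BJ)/def2-SVP, in electronic energy, raises the barrier, counted from the separated molecules, by 4.2 kcal/mol. For toluene, going from the gas phase to a conductor-like polarizable continuum model of toluene at B3LYP-D3(BJ)/def2-SVP, in electronic energy, raises the barrier, counted from the separated molecules, by 2.2 kcal/mol. With its second model, going from the gas phase to the SMD (solvation model based on density) continuum model of toluene at B3LYP-D3(BJ)/def2-SVP, in electronic energy, raises the barrier, counted from the separated molecules, by 2.5 kcal/mol.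

Where does the step lead? The ring closure has a -60.2 kcal/mol reaction energy at ωB97M-V/def2-TZVP//B3LYP-D3(BJ)/def2-SVP in the gas phase, in electronic energy, between the minima at the two ends of the path. The step also shows a -50.4 kcal/mol reaction energy at B3LYP-D3(BJ)/def2-SVP in the gas phase, in electronic energy, between the minima at the two ends of the path.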